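The ring in which the bonds change has five atoms, and the reaction as drawn names them: `C/[N+:5]([CH2-:7])=[CH:1]/C.C[C:3]#[C:8]c1ccco1>>C[N:5]1[CH2:7][C:8](c2ccco2)=[C:3](C)[C@H:1]1C`. In `[CH2-:7]/[N+:5](C)=[CH:1]\C`, N5 carries C1 and C7; in `C[C:3]#[C:8]c1ccco1`, C3 bears the methyl group and C8 the furan ring. The new bonds are C1-C3 and C7-C8, which close the ring of C1, C3, C8, C7 and N5. C1-N5 drops to a single bond. C3-C8, triple on the left, is drawn double on the right. As drawn, from left to right, this step is a 1,3-dipolar cycloaddition of an azomethine ylide to an alkyne.

What has to be known before anyone quotes a barrier for this step? From which starting point is it counted, and in which kind of energy? Does one saddle point give one number, or several? Energies are given in electronic energy at ωB97M-V/def2-TZVP//B3LYP-D3(BJ)/def2-SVP in the gas phase and a barrier is counted from the separated molecules, unless something else is named. The saddle point of this step presents a barrier that comes to 1.7 kcal/mol above the separated molecules, in electronic energy at ωB97M-V/def2-TZVP//B3LYP-D3(BJ)/def2-SVP in the gas phase.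

Is that the climb the two partners face once they have met? The same saddle point also presents a barrier that comes to 6.2 kcal/mol above the complex of the two partners, in electronic energy at ωB97M-V/def2-TZVP//B3LYP-D3(BJ)/def2-SVP in the gas phase.

Is bare electronic energy enough to go on? Zero-point energy is the first thing to ask about, and the saddle point carries a barrier that comes to 3.4 kcal/mol above the separated molecules, in electronic energy with zero-point energy at ωB97M-V/def2-TZVP//B3LYP-D3(BJ)/def2-SVP in the gas phase. Enthalpy comes next, and the calculation reaches a barrier that comes to 2.8 kcal/mol above the separated molecules, in enthalpy at ωB97M-V/def2-TZVP//B3LYP-D3(BJ)/def2-SVP in the gas phase.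

What of free energy, then? Here the saddle point carries a barrier that comes to 16.6 kcal/mol above the separated molecules, in free energy (harmonic, 1 atm) at ωB97M-V/def2-TZVP//B3LYP-D3(BJ)/def2-SVP in the gas phase. A sceptic asks next whether the treatment of the low modes matters. With that treatment, the computed value is a barrier that comes to 17.0 kcal/mol above the separated molecules, in free energy (low modes after Grimme, 1 atm) at ωB97M-V/def2-TZVP//B3LYP-D3(BJ)/def2-SVP in the gas phase.

One thing is still open: the standard state behind these free energies. For dissolved molecules, the standard state of a free energy is the fixed reference concentration at which each species is counted. With the harmonic modes, the saddle point now stands at a barrier that comes to 14.7 kcal/mol above the separated molecules, in free energy (harmonic, 1 M) at ωB97M-V/def2-TZVP//B3LYP-D3(BJ)/def2-SVP in the gas phase. With the Grimme treatment of the low modes, it stands at a barrier that comes to 15.1 kcal/mol above the separated molecules, in free energy (low modes after Grimme, 1 M) at ωB97M-V/def2-TZVP//B3LYP-D3(BJ)/def2-SVP in the gas phase.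

Where does the step lead? The path closes with a -80.8 kcal/mol reaction energy between the minima at the two ends of the path, in electronic energy at ωB97M-V/def2-TZVP//B3LYP-D3(BJ)/def2-SVP in the gas phase. The calculation also has a -76.5 kcal/mol reaction energy between the minima at the two ends of the path, in electronic energy at B3LYP-D3(BJ)/def2-SVP in the gas phase.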